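`C[N+:9](=[CH2:1])[N-:7]C(=O)C(F)(F)F.CO/[CH:6]=[CH:8]/C`

The bonds to look at are C1-C8, N7-C6, C1-N9 and C8-C6, between the labelled atoms of this step: `C[N+:9](=[CH2:1])[N-:7]C(=O)C(F)(F)F.CO/[CH:6]=[CH:8]/C>>CO[C@H:6]1[N:7](C(=O)C(F)(F)F)[N:9](C)[CH2:1][C@@H:8]1C`. The step drawn here, read from left to right, is a 1,3-dipolar cycloaddition of an azomethine imine to an alkene.

On the left stand two molecules. The dipole, `[CH2:1]=[N+:9](C)[N-:7]C(=O)C(F)(F)F`, is an open chain with a methylene end at C1, double-bonded to N9. N9 carries a formal positive charge and a methyl group, and N7 carries a formal negative charge and the trifluoroacetyl group. The alkene, `C/[CH:8]=[CH:6]/OC`, has its double bond between C6 and C8. C6 bears the methoxy group and one hydrogen, C8 bears the methyl group and one hydrogen, and the methoxy and methyl groups stand trans across the double bond as drawn.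

On the right stands one molecule, `CO[C@@H:6]1[C@@H:8](C)[CH2:1][N:9](C)[N:7]1C(=O)C(F)(F)F`, a five-membered ring with two nitrogens side by side. C1-C8 forms, joining the methylene end to the carbon with the methyl group. N7-C6 forms, joining the nitrogen with the trifluoroacetyl group to the carbon with the methoxy group. C1-N9 drops to a single bond, and C8-C6 drops to a single bond. The formal charges are gone on the product side: N7 and N9 are neutral as drawn, each with three bonds. C6 and C8 are stereocentres in the product, with the configurations as drawn.

Energies, geometries and harmonic frequencies alike come from B3LYP-D3(BJ)/def2-SVP, gas phase; the class is one in which two molecules become one; a reaction energy here is the product side's energy less the reactant side's, taken between the separate, relaxed molecules of the two sides; each species counts as an ideal gas at 1 atm, 298.15 K. The electronic reaction energy of this step, -47.1 kcal/mol, becomes -28.4 kcal/mol in free energy: the correction amounts to +18.7 kcal/mol. The entropy term alone comes to +15.5 kcal/mol: the product is one molecule where two moved and turned freely, and that motion is now vibration; beside the entropy term stands +3.2 kcal/mol of zero-point energy and thermal enthalpy. Over all 22,021 computed steps in which two molecules become one, whatever their class, none larger than 28 non-hydrogen atoms, the corrections have their median at +18.1 kcal/mol; +16.1 kcal/mol to +19.7 kcal/mol holds four in five; a step of an unknown class can go by this: add 18.1 kcal/mol to its electronic reaction energy, give or take 2.0 kcal/mol. The margin is too narrow for some kinds of joining, though, whose correction is only about 15 kcal/mol. For the 238 steps counted in this class alone the correction has a median of +18.7 kcal/mol and spans +17.7 kcal/mol to +19.7 kcal/mol in four cases of five; this step lies inside that range. The reaction energy in free energy of a further step of this class is estimated by its electronic reaction energy plus 18.7 kcal/mol, the margin being 1.0 kcal/mol (how far that range reaches from its median); such a margin covers the correction alone and says nothing of how accurate either reaction energy is. Here the rule by the count of molecules yields -29.0 kcal/mol and the calculation -28.4 kcal/mol: a gap of 0.6 kcal/mol, inside that rule's margin of 2.0 kcal/mol. The class's rule on this step: -47.1 kcal/mol plus 18.7 kcal/mol gives -28.4 kcal/mol, which is the computed value to the tenth; the nearer estimate is the class's.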